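`Fc1cc(F)cc([N+:9]#[C-:7])c1.Cl[c:1]1[n:11][n:6][c:3](Cl)[n:5][n:4]1`

C1 and C3 of the ring each carry a chlorine atom, and each stands between two ring nitrogens: N4 and N11 flank C1, while N5 and N6 flank C3. C7 is the terminal carbon of the isocyanide. Its only neighbour is N9, which bears a phenyl ring with two fluorine atoms. The reaction as drawn is `Fc1cc(F)cc([N+:9]#[C-:7])c1.Cl[c:1]1[n:11][n:6][c:3](Cl)[n:5][n:4]1>>Fc1cc(F)cc([N:9]=[C:7]2[C@@:1]3(Cl)[N:11]=[N:6][C@:3]2(Cl)[N:5]=[N:4]3)c1`. The step drawn here, read from left to right, is a [4+1] cycloaddition of an isocyanide to a 1,2,4,5-tetrazine.

Two bonds form, C7-C1 and C7-C3, so C7 becomes a carbon bridge across the ring. N4-N5 and N6-N11 rise to double bonds, whereas C1-N4, C1-N11, N5-C3 and C3-N6 drop to single bonds. C7-N9 is drawn as a double bond in the product. How high is the saddle point on this path? Does its height keep one value when the kind of energy changes, when the same structures are scored at another level, or when a continuum solvent is introduced? Where does the step end?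

The setting, unless another is named: electronic energy, ωB97M-V/def2-TZVP//B3LYP-D3(BJ)/def2-SVP, the gas phase, with a barrier measured from the separated molecules. Starting from the bare electronic energy, the step has a 15.5 kcal/mol barrier in electronic energy above the separated molecules at ωB97M-V/def2-TZVP//B3LYP-D3(BJ)/def2-SVP in the gas phase. Zero-point energy is the vibrational energy that a molecule keeps even at absolute zero. Including that term, the step has a 16.3 kcal/mol barrier in electronic energy with zero-point energy above the separated molecules at ωB97M-V/def2-TZVP//B3LYP-D3(BJ)/def2-SVP in the gas phase. In enthalpy, the step has a 16.0 kcal/mol barrier in enthalpy above the separated molecules at ωB97M-V/def2-TZVP//B3LYP-D3(BJ)/def2-SVP in the gas phase.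

Free energy comes next, and the step has a 27.2 kcal/mol barrier in free energy (harmonic, 1 atm) above the separated molecules at ωB97M-V/def2-TZVP//B3LYP-D3(BJ)/def2-SVP in the gas phase. The treatment of low modes is the following choice, and with it the step has a 29.0 kcal/mol barrier in free energy (low modes after Grimme, 1 atm) above the separated molecules at ωB97M-V/def2-TZVP//B3LYP-D3(BJ)/def2-SVP in the gas phase. The standard state remains. With harmonic modes, the step has a 25.3 kcal/mol barrier in free energy (harmonic, 1 M) above the separated molecules at ωB97M-V/def2-TZVP//B3LYP-D3(BJ)/def2-SVP in the gas phase. With the Grimme treatment, the step has a 27.2 kcal/mol barrier in free energy (low modes after Grimme, 1 M) above the separated molecules at ωB97M-V/def2-TZVP//B3LYP-D3(BJ)/def2-SVP in the gas phase.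

The structures themselves can stay fixed while the level of theory changes. Keeping the structures of the saddle point and of the minima on both sides as B3LYP-D3(BJ)/def2-SVP gave them, the barrier in electronic energy above the separated molecules in the gas phase is 10.8 kcal/mol at B3LYP-D3(BJ)/def2-SVP, 15.2 kcal/mol at B3LYP/6-31G(d), 8.8 kcal/mol at PBE0-D3(BJ)/def2-TZVP, 13.3 kcal/mol at ωB97X-D/def2-SVP and 15.5 kcal/mol at ωB97M-V/def2-TZVP.

Two continuum models of two solvents complete the comparison. For the first solvent, the barrier, counted from the separated molecules, moves by 0.5 kcal/mol on the way from the gas phase into a conductor-like polarizable continuum model of acetonitrile, at B3LYP-D3(BJ)/def2-SVP, in electronic energy: the two values count as about the same, and the barrier, counted from the separated molecules, rises by 1.3 kcal/mol on the way from the gas phase into the SMD (solvation model based on density) continuum model of acetonitrile, at B3LYP-D3(BJ)/def2-SVP, in electronic energy. For the second solvent, the barrier, counted from the separated molecules, moves by 0.4 kcal/mol on the way from the gas phase into a conductor-like polarizable continuum model of toluene, at B3LYP-D3(BJ)/def2-SVP, in electronic energy: the two values count as about the same, and the barrier, counted from the separated molecules, rises by 1.7 kcal/mol on the way from the gas phase into the SMD (solvation model based on density) continuum model of toluene, at B3LYP-D3(BJ)/def2-SVP, in electronic energy.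

The step has a 3.1 kcal/mol reaction energy in electronic energy between the minima at the two ends of the path at B3LYP-D3(BJ)/def2-SVP in the gas phase. The same step has a -0.9 kcal/mol reaction energy in electronic energy between the minima at the two ends of the path at ωB97M-V/def2-TZVP//B3LYP-D3(BJ)/def2-SVP in the gas phase.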